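`C[C:2](C)=[C:7]=O.COC[C:3]#[CH:5]`

Groups on the reacting atoms: C2 of the ketene `C[C:2](C)=[C:7]=O` bears two methyl groups, and C3 of the alkyne `COC[C:3]#[CH:5]` bears a methoxymethyl group, attached through its methylene carbon. The reaction as drawn is `C[C:2](C)=[C:7]=O.COC[C:3]#[CH:5]>>COC[C:3]1=[CH:5][C:7](=O)[C:2]1(C)C`. The step drawn here, read from left to right, is a [2+2] cycloaddition of a ketene with an alkyne to a cyclobutenone.

Ketene partner: C2 is double-bonded to C7, and C7 is double-bonded to oxygen. C2 carries no hydrogen, its two other bonds going to the methyl carbons. C7 has no substituent at all beyond C2 and that oxygen. Alkyne partner: it is terminal, with C3 and C5 joined by a triple bond. C5 bears one hydrogen and C3 bears none. On the methylene carbon attached to C3 sits the ether oxygen, and a methyl group ends the chain.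

Two bonds form in this step, both between the two molecules. C2-C3 is a new bond from the dimethyl-substituted carbon of the ketene to the substituted carbon of the alkyne. C7-C5 is a new bond from the carbonyl-bearing carbon of the ketene to the alkyne carbon that holds the hydrogen. C2-C7 drops to a single bond. C5-C3, a triple bond in the alkyne, stands as a double bond in the product.

The product `COC[C:3]1=[CH:5][C:7](=O)[C:2]1(C)C` has a new four-membered carbon ring of C2, C3, C5 and C7. C2 is now a quaternary carbon with its two methyl groups, the ring double bond carries the methoxymethyl group on C3 and the hydrogen on C5, and C7 is a ketone carbon.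

Geometries from B3LYP-D3(BJ)/def2-SVP; on them electronic energies in the gas phase, barriers from the separated molecules. At B3LYP-D3(BJ)/def2-SVP this step's barrier is 17.8 kcal/mol, at B3LYP-D3(BJ)/def2-TZVP 21.1 kcal/mol: a move by +3.3 kcal/mol. Of its class 33 steps are computed alike: for them that move has a median of +2.9 kcal/mol, and eight of ten lie between +2.2 kcal/mol and +3.8 kcal/mol: this step lies inside that span. What to allow for on a next step of this class computed alike: 0.9 kcal/mol around the barrier at B3LYP-D3(BJ)/def2-SVP with the class's median added, as in eight of ten or more of these steps. On this step itself 17.8 kcal/mol with the median added gives 20.7 kcal/mol, 0.4 kcal/mol from the 21.1 kcal/mol at B3LYP-D3(BJ)/def2-TZVP: within that allowance; with nothing added the two barriers lie 3.3 kcal/mol apart; this step is itself among the 33 steps counted.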